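Which bonds have to be made and broken in `[BH3-:3][NH3+:8].COCC[C:7](C)=[O:4]>>[BH2:3][NH2:8].COCC[C@@H:7](C)[OH:4]`? Two bonds form, H8-O4 and H3-C7, and two break, H8-N8 and B3-H3. C7-O4 drops to a single bond. B3-N8 is drawn as a single bond on both sides of the arrow.

What are the two molecules on the left? `[BH3-:3][NH3+:8]` is ammonia borane: B3 and N8 are joined to each other, and each holds three hydrogens. As drawn, B3 carries a formal negative charge and N8 a formal positive one. `COCC[C:7](C)=[O:4]` is a ketone: C7 bears the double bond to O4, a methyl group and a two-carbon chain that ends in a methoxy group.

Where does each hydrogen go? H3 starts on B3 and ends on C7. H8 starts on N8 and ends on O4. The hydrogen from boron thus reaches the carbon of the carbonyl group, and the hydrogen from nitrogen reaches its oxygen. Both transfers belong to the same step: one arrow runs from left to right, and no intermediate is drawn.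

What stands on the right? In `[BH2:3][NH2:8]`, B3 and N8 each hold two hydrogens, and neither bears a formal charge as drawn. `COCC[C@@H:7](C)[OH:4]` is the alcohol: C7 now holds the former H3, O4, the methyl group and the chain, and O4 holds the former H8. C7 has four different substituents, so it is a stereocentre, and the product is drawn as one of its two mirror forms. The methyl group, the chain and the methoxy group take part in none of the bond changes.

How high is the saddle point that carries H3 and H8 across? Each number in a solvent rests on single points at the gas-phase geometries, in electronic energy at B3LYP-D3(BJ)/def2-SVP, and is set against the gas phase; the barrier is counted from the complex of the two partners; up to 0.5 kcal/mol counts as about the same. The calculation finds a barrier of 13.8 kcal/mol in the gas phase.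

For acetonitrile, the conductor-like model raises the barrier by 4.9 kcal/mol; SMD raises it by 6.6 kcal/mol. For toluene, the conductor-like model raises the barrier by 2.7 kcal/mol; SMD raises it by 3.2 kcal/mol. Acetonitrile leaves the barrier 2.2 kcal/mol above where toluene leaves it, both in the conductor-like model.

What of the charge on the reacting atoms? Charges are IAO charges. The named atoms are boron B3, nitrogen N8, the hydrogens H8 and H3, the carbonyl carbon C7 and the carbonyl oxygen O4, and at them H8-N8 and B3-H3 break, H8-O4 and H3-C7 form, and C7-O4 drops to a single bond. At the transition state the named atoms bear 0.14 e less charge, signs aside, than at the reactant end of the path. Take 100 steps computed alike whose named atoms bear over 0.10 e less charge, signs aside, at the transition state: acetonitrile in the conductor-like model lowers the barrier in 31 of them, leaves it about the same in 37 and raises it in 32; this step is among the 32 with the higher barrier; in SMD acetonitrile raises this step's barrier.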